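I look at the drawing first. `c1cc(ccc1)C1CCN(CC=1)Cc1oc(cc([c:8]1[O-:2])=O)CCl.C[CH2:9][Br:3]>>c1ccccc1C1CCN(CC=1)Cc1[c:8](c(cc(CCl)o1)=O)[O:2][CH2:9]C.[Br-:3]` O2 carries the formal negative charge and sits on C8, a ring carbon. One neighbour of C8 is the ring carbonyl carbon. The other neighbour bears the amine side arm, a methylene joined to a ring nitrogen. That same carbon is bonded to the ring oxygen, and the carbon across that oxygen bears the chloromethyl group. On the other partner, C9 is a methylene carbon with a methyl group and Br3 on it. O2-C9 forms. C9-Br3 breaks. The drawing shows a halide displacement at carbon by an aryloxide.

What should O2 do? The forecaster reasoned that its charge is shared with the ring and, mistakenly, with the neighbouring carbonyl, which is cross-conjugated and cannot take that charge by resonance. The forecaster concluded that the anion would be a fairly weak nucleophile. On that view, reaching the transition state should mean pulling charge out of that delocalized system. The forecaster expected a larger barrier than for a simple alkoxide. The forecaster reasoned that a stabilized nucleophile with a good leaving group should give a moderately late transition state. It expected a stretched C9-Br3 and a long O2-C9.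

Now the geometry. In the reactant I find C9-Br3 at 1.98 Å at the path's reactant end. The saddle point shows lengths of 2.08 Å for O2-C9 and 2.45 Å for C9-Br3 in the transition structure. The product has O2-C9 at 1.43 Å at the product end of the path. The blind forecast of 2.00 Å for O2-C9 at the saddle point ended up 0.08 Å too short. On the breaking bond, the guess of 2.38 Å for C9-Br3 turned out 0.07 Å too short.

I turn to bonding at the saddle point. Wiberg bond orders and charges stem from GFN2-xTB. The computation finds a bond order of 0.27 for O2-C9 in the transition structure beside a bond order of 0.53 for C9-Br3. I also check the bond from O2 to the ring, with a bond order of 1.33 for C8-O2.

Which partner gives charge? The substrate has given up charge at the saddle point, and the bromoethane has taken up charge at the saddle point.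

I am ready for the energy, with one convention: gas-phase electronic energy is meant, measured from the two partners' complex, if nothing else is said. The structures and energies stem from OrbMol v2 (a neural network potential). How high is the climb? For this step I get a 14.4 kcal/mol barrier. The blind forecast of 18.0 kcal/mol for the barrier proved 3.6 kcal/mol too high. The path was followed from one initial conformer. The potential imitates ωB97M-V with def2-TZVPD.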